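I start from the drawing. `C/[N:2]=[CH:6]/[CH:8]=[C:9](/[N+](=O)[O-])[CH3:5]>>C[NH:2]/[CH:6]=[CH:8]\[C:9]([N+](=O)[O-])=[CH2:5]` On the left, N2 carries a methyl group and has no hydrogen. N2 is double-bonded to C6. C6 holds one hydrogen and is singly bonded to C8. C8 holds one hydrogen and is double-bonded to C9. C9 carries the nitro group, with its plus charge on nitrogen and its minus charge on one oxygen. C9 also carries C5, a methyl carbon, and H5 is one of the three hydrogens on C5.

On the right, the former H5 sits on N2, which now holds its methyl group, the former H5 and C6. C5 is a methylene end on C9, and the nitro group stays on C9.

That settles the bonds as drawn. H5-N2 forms. H5-C5 breaks. The chain between them runs C5, C9, C8, C6, N2, and I read its drawn bonds. C5-C9 rises to a double bond. C8-C6 rises to a double bond. C9-C8 drops to a single bond. C6-N2 drops to a single bond.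

The step drawn here, read from left to right, is a [1,5] sigmatropic shift of hydrogen from a methyl group, cis to the imine carbon and facing the lone pair of nitrogen, to the nitrogen of a 1-azadiene, giving a dienamine.

The drawing leaves open the energy along the way and the place of the transition state. For those I need the calculation, and I fix its terms now. Here the level is B3LYP-D3(BJ)/def2-SVP in the gas phase, energies are told in electronic energy and a barrier is measured from the minimum at the reactant end of the path, save where something else is named. Bond orders are Wiberg bond orders in the IAO basis and charges are IAO charges.

I take H5 and read it against N2 and C5, on the climb. At 23% of the stretch of the path in which the bonds change, the electronic energy at B3LYP-D3(BJ)/def2-SVP in the gas phase is 14.2 kcal/mol above the minimum at the reactant end of the path, with H5-N2 at 1.74 Å (bond order 0.10), H5-C5 at 1.11 Å (0.82).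

Where does the transition state lie? The transition state is reached at 50% of the stretch of the path in which the bonds change.

How far does H5 stand from C5 and from N2 at that point? At 50% of the stretch of the path in which the bonds change, the electronic energy at B3LYP-D3(BJ)/def2-SVP in the gas phase is 26.1 kcal/mol above the minimum at the reactant end of the path, with H5-N2 at 1.32 Å (bond order 0.45), H5-C5 at 1.40 Å (0.43).

How high does the transition state stand? The climb comes out as a barrier of 26.1 kcal/mol above the minimum at the reactant end of the path, in electronic energy at B3LYP-D3(BJ)/def2-SVP in the gas phase. Beside it stands a barrier of 29.7 kcal/mol above the minimum at the reactant end of the path, in electronic energy at ωB97M-V/def2-TZVP//B3LYP-D3(BJ)/def2-SVP in the gas phase.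

How far have the bond changes come at that point, taken over the whole step? Judged by how far the bond changes have come at the transition state, 52% on average (under 40% early, over 60% late), the transition state is central; the per cent of the stretch says where it lies on the way, which is another measure.

The path has a single stage.

I turn to H5-N2 and H5-C5 again, beyond the transition state. At 95% of the stretch of the path in which the bonds change, the electronic energy at B3LYP-D3(BJ)/def2-SVP in the gas phase is 10.7 kcal/mol above the minimum at the reactant end of the path, with H5-N2 at 1.02 Å (bond order 0.83), H5-C5 at 1.89 Å (0.05).

The point at 95% of that stretch is not the path's end: its energy stands 8.0 kcal/mol above the minimum at the product end of the path. The calculation gives a reaction energy of 2.7 kcal/mol between the minima at the two ends of the path, in electronic energy at B3LYP-D3(BJ)/def2-SVP in the gas phase.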